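`c1coc(/[CH:2]=[CH:5]/[CH:6]=[CH2:9])c1.CNC(=O)[CH:7]=[CH2:4]`

Two bonds have to be made, C9-C4 and C2-C7, and none has to break outright: `c1coc(/[CH:2]=[CH:5]/[CH:6]=[CH2:9])c1.CNC(=O)[CH:7]=[CH2:4]>>CNC(=O)[C@@H:7]1[C@H:2](c2ccco2)[CH:5]=[CH:6][CH2:9][CH2:4]1`. The step drawn here, read from left to right, is a Diels-Alder reaction. Partner A is `[CH2:9]=[CH:6]/[CH:5]=[CH:2]/c1ccco1`, which bears C2, C5, C6 and C9, and partner B is `[CH2:4]=[CH:7]C(=O)NC`, which bears C4 and C7.

Let us read the drawing slowly. C5-C2, C9-C6 and C4-C7 each drop to a single bond, and C6-C5 rises to a double bond. C2 carries the furan ring, C7 carries the methylcarbamoyl group, and C9 and C4 are plain methylene ends. So C2-C7 joins the two carbons that bear groups, and C9-C4 joins the two methylene ends. The product, `CNC(=O)[C@H]1CCC=C[C@H]1c1ccco1`, has a new six-membered ring.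

That leaves us with open questions. Do the two new bonds come on at one pace, or does one of them run ahead? Where between reactant and product does the saddle point lie? What does each partner pay to reach it? How high is the barrier, and where does the step end?

Now the transition state. It is endo, and the reacting atoms form a ring of six atoms. How long are the new bonds there? The optimised structure has lengths of 2.06 Å for C9-C4 and 2.51 Å for C2-C7 at the transition state. We can set beside these C9-C4 measuring 1.54 Å at the product end of the path and C2-C7 measuring 1.58 Å.

To say how far each bond has come, we turn to bond orders, and the bond orders are of Wiberg's kind, in the IAO basis and the charges are IAO charges, at B3LYP-D3(BJ)/def2-SVP. The saddle point carries C9-C4 with a bond order of 0.47 at the transition state and C2-C7 with a bond order of 0.23. Put as progress, C9-C4 has made 46% of its change in bond order, and C2-C7 has made 24% of its change in bond order. Along the path C2-C7 lags behind C9-C4. For the pair of new bonds, the calculation offers a synchronicity of 0.68 at the transition state. The two forming bonds have made 35% of their change in bond order on average at the transition state, and this is an early transition state.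

What of the bonds already present? On partner A we find C5-C2 with a bond order of 1.45 at the transition state and C9-C6 with a bond order of 1.42, with C6-C5 with a bond order of 1.41 between them. On partner B there is C4-C7 with a bond order of 1.46. Along the path the bonds change in one stage.

Now we come to the energies. Unless the sentence names something else, read every energy as electronic energy at ωB97M-V/def2-TZVP on geometries from B3LYP-D3(BJ)/def2-SVP in the gas phase and every barrier as measured from the separated molecules. How high is the climb? Here we meet a barrier that comes to 15.2 kcal/mol in electronic energy above the separated molecules at ωB97M-V/def2-TZVP//B3LYP-D3(BJ)/def2-SVP in the gas phase. Beside it stands a barrier that comes to 7.8 kcal/mol in electronic energy above the separated molecules at B3LYP-D3(BJ)/def2-SVP in the gas phase.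

What does it cost to bend each partner into shape? The electronic distortion energy of partner A at B3LYP-D3(BJ)/def2-SVP in the gas phase, 19.3 kcal/mol, is larger than that of partner B, 9.5 kcal/mol. Against that cost stands an electronic interaction energy of -20.9 kcal/mol between the two distorted partners at the transition state at B3LYP-D3(BJ)/def2-SVP in the gas phase.

And where does the step end, once the ring is closed? It closes with a reaction energy of -42.6 kcal/mol in electronic energy between the separate, relaxed molecules of the two sides at ωB97M-V/def2-TZVP//B3LYP-D3(BJ)/def2-SVP in the gas phase.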